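Chloro member: `C[C:7](Cl)=[C:9]=O.CC(C)[CH:8]=[O:1]>>CC(C)[C@H:8]1[C@@:7](C)(Cl)[C:9](=O)[O:1]1`. Isopropyl member: `CC(C)[C:7](C)=[C:9]=O.CC(C)[CH:8]=[O:1]>>CC(C)[C@:7]1(C)[C:9](=O)[O:1][C@@H:8]1C(C)C`.

One class holds both reactions shown: taken from left to right as drawn, either one is a [2+2] cycloaddition of a ketene with a carbonyl compound to a beta-lactone.

Both reactions have the same aldehyde on the left-hand side, `CC(C)[CH:8]=[O:1]`, in which C8 carries a hydrogen and an isopropyl group and is double-bonded to O1. Its partner on that side is a ketene in each case, with C7 double-bonded to C9, a carbonyl oxygen on C9 and a methyl group on C7: `C[C:7](Cl)=[C:9]=O` in the chloro member, `C[C:7](=[C:9]=O)C(C)C` in the isopropyl member. The right-hand side holds one molecule, with a four-membered ring of C7, C8, O1 and C9: `CC(C)[C@@H:8]1[O:1][C:9](=O)[C@:7]1(C)Cl` in the chloro member, `CC(C)[C@H:8]1[O:1][C:9](=O)[C@@:7]1(C)C(C)C` in the isopropyl member. Two bonds are new in it, C7-C8 and C9-O1. C7-C9 drops to a single bond, and C8-O1 drops to a single bond. The one group that is changed stands on C7: a chlorine atom in the chloro member, an isopropyl group in the isopropyl member. C7 is an atom whose bonds change, so on each side the group sits directly on such an atom: on the left-hand side on the ketene carbon, on the right-hand side on the ring carbon bonded to C8 and C9.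

For both members the reaction energy is taken between the separate, relaxed molecules of the two sides, right-hand side less left-hand side; the four numbers rest on the structures optimised at B3LYP-D3(BJ)/def2-SVP; two reaction energies within 1.0 kcal/mol of each other are too close to call; otherwise the more negative one is named as the lower; the reaction energies compared are electronic ones, for the gas phase.

The chloro member's reaction energy at B3LYP-D3(BJ)/def2-SVP amounts to -39.9 kcal/mol, the isopropyl member's to -31.8 kcal/mol; the difference comes to 8.1 kcal/mol, and the lower value belongs to the chloro member.

At B3LYP-D3(BJ)/def2-TZVP the chloro member shows a reaction energy of -33.0 kcal/mol, the isopropyl member one of -25.1 kcal/mol; the two differ by 7.9 kcal/mol, with the chloro member the lower.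

Run the isopropyl member's reaction forwards and the chloro member's backwards, on paper: the energy of that exchange is the isopropyl member's reaction energy less the chloro member's.

The chloro member's reaction energy shifts by +6.9 kcal/mol between B3LYP-D3(BJ)/def2-SVP and B3LYP-D3(BJ)/def2-TZVP; the isopropyl member's shifts by +6.7 kcal/mol; with its sign, the difference is +8.1 kcal/mol before and +7.9 kcal/mol after the change, 0.2 kcal/mol apart.

For this class the count runs over 461 pairs, which draw on 357 reactions: signs aside, the median is 6.2 kcal/mol for a reaction energy's shift and 0.4 kcal/mol for a difference's change, and 1.1 kcal/mol bounds the change in eight pairs out of ten; 393 pairs can be ranked at B3LYP-D3(BJ)/def2-SVP, and at B3LYP-D3(BJ)/def2-TZVP the ranking is unchanged in 382, reversed in none and lost, as too close, in 11; that count includes this pair.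

If a further pair from the class is to be judged, no correction is applied: the difference at B3LYP-D3(BJ)/def2-SVP is taken over at B3LYP-D3(BJ)/def2-TZVP, and eight times out of ten that misses by 1.1 kcal/mol or less; the lower member stays the lower in 382 of 393 pairs that can be ranked; one reaction energy alone shifts by 6.2 kcal/mol in the median, at least double the 0.4 kcal/mol of a difference; the 1.1 kcal/mol reflects how the differences scatter, not how accurate either level is.

In this pair the difference changes by 0.2 kcal/mol, within the rule's 1.1 kcal/mol; the chloro member stays the lower member, at B3LYP-D3(BJ)/def2-SVP and at B3LYP-D3(BJ)/def2-TZVP.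

How often such an estimate holds was counted on some computed cases of the class; for further cases it may hold less often.

With the geometries unchanged, a better level, ωB97M-V/def2-TZVP, gives reaction energies of -40.5 kcal/mol for the chloro member and -33.1 kcal/mol for the isopropyl member.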